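As drawn in `C=[N:8]/C(O)=[C:1](/C)[C:3](=C)C`, C1 is one end of a carbon-carbon double bond. It carries a methyl group and C3, and its doubly bonded neighbour holds a hydroxyl group and N8. C3 belongs to an isopropenyl group: it bears a methyl group and a terminal methylene. N8 is an imine nitrogen, doubly bonded to a methylene of its own.

What has to happen to reach `C=[N+:8](/C(O)=[C-:1]/C)[C:3](=C)C`? The isopropenyl group moves from carbon to nitrogen. C1-C3 breaks and C3-N8 forms. In the product as drawn, N8 has three carbon neighbours and a formal positive charge, while C1 keeps its methyl group and carries a formal negative charge. Both atoms hang on the same hydroxyl-bearing carbon, so the migrating carbon passes across that one atom.

Where do the structures come from? The saddle point and the minima on either side of it were optimised at B3LYP-D3(BJ)/def2-SVP in the gas phase; each further level is a single point on those structures.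

Two things are open. How high is the barrier for this shift of the isopropenyl group? And how does the number differ from one level to another?

A convention is needed before any energy is named: energies are given in electronic energy at B3LYP-D3(BJ)/def2-SVP in the gas phase, unless something else is named, and a barrier is counted from the minimum at the reactant end of the path.

The difference between levels comes before the barriers themselves, and the level nearest in name to that of the geometries is taken as the start. According to the calculation, in electronic energy in the gas phase, the change from B3LYP-D3(BJ)/def2-SVP to B3LYP/def2-SVP//B3LYP-D3(BJ)/def2-SVP moves the barrier, counted from the minimum at the reactant end of the path, by 0.4 kcal/mol, which counts as about the same.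

Now the barriers, beginning with the level of the geometries and ending with the one that has another name in both parts. For the migration of C3 to N8, with the saddle point and the minima on both sides kept as optimised at B3LYP-D3(BJ)/def2-SVP, the barrier in electronic energy above the minimum at the reactant end of the path in the gas phase comes to 81.5 kcal/mol at B3LYP-D3(BJ)/def2-SVP, 81.2 kcal/mol at B3LYP/def2-SVP and 82.6 kcal/mol at M06-2X/def2-TZVP.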